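How high is the barrier when `O=[C:6]=[CH:7]Cl` meets `COC([CH:5]=[O:4])OC`, and how far does that number differ from level to level?

Start with the structures as drawn. In `O=[C:6]=[CH:7]Cl`, C6 bears a doubly bonded oxygen and is doubly bonded to C7, and C7 bears the chlorine and a hydrogen. In `COC([CH:5]=[O:4])OC`, the aldehyde carbon C5 bears a hydrogen and is joined to the carbon with the two methoxy groups, while O4 is the aldehyde oxygen. Two bonds form, C7-C5 and C6-O4. C7-C6 drops to a single bond, C5-O4 drops to a single bond as well, and a four-membered ring closes in `COC(OC)[C@H]1OC(=O)[C@H]1Cl`.

The saddle point of this step and the minima on both sides were optimised at B3LYP-D3(BJ)/def2-SVP, and each other level here is a single point on those structures. Two questions are open. What does each level give for the barrier and for the reaction energy? And what is the shift against the level of the structures?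

What follows is electronic energy at B3LYP-D3(BJ)/def2-SVP in the gas phase wherever nothing else is named, with each barrier counted from the separated molecules. The climb to the saddle point comes out in the calculation as a 14.0 kcal/mol barrier in electronic energy above the separated molecules at B3LYP-D3(BJ)/def2-SVP in the gas phase. For the whole step, the calculation gives a reaction energy in electronic energy between the separate, relaxed molecules of the two sides at B3LYP-D3(BJ)/def2-SVP in the gas phase that comes to -40.3 kcal/mol.

Now take M06-2X/6-311+G(d,p). The single points yield a 19.0 kcal/mol barrier in electronic energy above the separated molecules at M06-2X/6-311+G(d,p)//B3LYP-D3(BJ)/def2-SVP in the gas phase. Beside it stands a reaction energy in electronic energy between the separate, relaxed molecules of the two sides at M06-2X/6-311+G(d,p)//B3LYP-D3(BJ)/def2-SVP in the gas phase that comes to -39.6 kcal/mol. As for the shift, set against B3LYP-D3(BJ)/def2-SVP, M06-2X/6-311+G(d,p)//B3LYP-D3(BJ)/def2-SVP raises the barrier, counted from the separated molecules, by 5.0 kcal/mol, both in electronic energy in the gas phase.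

Two levels remain, and their names begin alike. Take ωB97M-V/def2-TZVP next. Its single points yield a 17.9 kcal/mol barrier in electronic energy above the separated molecules at ωB97M-V/def2-TZVP//B3LYP-D3(BJ)/def2-SVP in the gas phase. Alongside comes a reaction energy in electronic energy between the separate, relaxed molecules of the two sides at ωB97M-V/def2-TZVP//B3LYP-D3(BJ)/def2-SVP in the gas phase that comes to -40.3 kcal/mol. The shift reads plainly here too: set against B3LYP-D3(BJ)/def2-SVP, ωB97M-V/def2-TZVP//B3LYP-D3(BJ)/def2-SVP raises the barrier, counted from the separated molecules, by 3.9 kcal/mol, both in electronic energy in the gas phase.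

One level remains. The calculation arrives at a 20.3 kcal/mol barrier in electronic energy above the separated molecules at ωB97X-D/def2-TZVP//B3LYP-D3(BJ)/def2-SVP in the gas phase. With it goes a reaction energy in electronic energy between the separate, relaxed molecules of the two sides at ωB97X-D/def2-TZVP//B3LYP-D3(BJ)/def2-SVP in the gas phase that comes to -38.8 kcal/mol. Set against B3LYP-D3(BJ)/def2-SVP, ωB97X-D/def2-TZVP//B3LYP-D3(BJ)/def2-SVP raises the barrier, counted from the separated molecules, by 6.3 kcal/mol, both in electronic energy in the gas phase.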